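`C[C:7](=[O:3])[N:5](C)[SiH3:9]`

I have to make Si9-O3 and break Si9-N5, and the whole change is this: `C[C:7](=[O:3])[N:5](C)[SiH3:9]>>C/[C:7]([O:3][SiH3:9])=[N:5]\C`. I read the left side. N5 has three neighbours: Si9, C7 and a methyl group. C7 also has three: N5, a methyl group and O3, joined to it by a double bond. O3 has C7 alone. Si9 holds three hydrogens besides N5.

Now the right side. O3 has two neighbours, C7 and Si9. N5 has two, C7 and its methyl group. C7 keeps its methyl group. Si9 keeps its three hydrogens. So N5-C7 rises to a double bond and C7-O3 drops to a single bond. Both sides hold the same atoms, and neither carries a formal charge. That settles the drawing. The step drawn here, read from left to right, is a 1,3-shift of a silyl group from nitrogen to oxygen.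

I keep Si9, N5, C7 and O3 in view from here on. Three things are open for me: where the transition state lies, how high it stands, and what Si9-O3 and Si9-N5 look like there. One convention comes ahead of any number: energies are given in electronic energy at B3LYP-D3(BJ)/def2-SVP in the gas phase, unless something else is named, and a barrier is counted from the minimum at the reactant end of the path. One more for the bonds: bond orders are Wiberg bond orders in the IAO basis. The path has a single stage.

I walk from the reactant end now, one question at a time. Where does the transition state lie? The transition state comes at 48% of the stretch of the path in which the bonds change. How far have the bond changes come at that spot? Judged by how far the bond changes have come at the transition state, 52% on average (under 40% early, over 60% late), the transition state is central; the per cent of the stretch says where it lies on the way, which is another measure. How high does it stand? In the calculation the climb comes out as a barrier of 13.7 kcal/mol in electronic energy above the minimum at the reactant end of the path at B3LYP-D3(BJ)/def2-SVP in the gas phase. Right beside it, the calculation gives a barrier of 11.5 kcal/mol in electronic energy above the minimum at the reactant end of the path at ωB97M-V/def2-TZVP//B3LYP-D3(BJ)/def2-SVP in the gas phase.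

What do Si9-O3 and Si9-N5 look like at the transition state? At 48% of the stretch of the path in which the bonds change the electronic energy at B3LYP-D3(BJ)/def2-SVP in the gas phase is 13.7 kcal/mol above the minimum at the reactant end of the path, with Si9-O3 at 1.93 Å (bond order 0.46), Si9-N5 at 2.02 Å (0.47).

I stay with Si9-O3 and Si9-N5 and walk on along the path. At 99% of that stretch the energy is 6.3 kcal/mol, with Si9-O3 at 1.73 Å (bond order 0.70), Si9-N5 at 2.53 Å (0.13). The computed energy of the whole step is a reaction energy of 5.5 kcal/mol in electronic energy between the minima at the two ends of the path at B3LYP-D3(BJ)/def2-SVP in the gas phase.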